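Question: for the step `C[CH:9]1[C:4](=O)[CH:2]1[C:3](=O)O>>C[CH:9]([C:3](=O)O)[CH:2]=[C:4]=O`, what would a reader of the bare structures forecast for the barrier, for the lengths of the breaking bonds and for the place of the transition state, and what does the calculation give?

The forecaster thought at once of a three-membered ring that opens while the carboxyl group shifts from one ring carbon to its neighbour. The structures as drawn show the changes. In the reactant `C[CH:9]1[C:4](=O)[CH:2]1[C:3](=O)O` the atoms C9, C4 and C2 make up the ring, C4 carries the ring carbonyl oxygen, C9 carries the methyl group, and C2 carries the carboxyl carbon C3. In the product `C[CH:9]([C:3](=O)O)[CH:2]=[C:4]=O` the ring is gone. C9-C4 breaks, C2-C3 breaks, C9-C3 forms, and C2-C4 rises to a double bond. The reacting atoms C9, C3, C2 and C4 form a ring of four atoms at the transition state.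

The forecaster pictured C3 as a bridging atom at the saddle point, partly bonded to both C2 and C9. It reasoned that three bonds change at once and that the bridged arrangement would carry separated charge without any medium to help, so the barrier should be high for a step of one molecule. The forecaster expected the opening of the ring and the new cumulated system to put the product below the reactant, so the transition state should not be late. The forecaster judged it to be central. On the lengths, the forecaster expected C9-C4 to be clearly stretched toward breaking. It reasoned that C2-C3 would be stretched by a smaller amount, with C3 only beginning to bridge toward C9.

Now the geometry of the saddle point. The calculation gives lengths of 1.72 Å for C9-C3 and 1.75 Å for C2-C3 and 1.61 Å for C9-C4 at the transition state. For the migrating carbon and its two partners, C9-C3 at the transition state, 1.72 Å, and C2-C3, 1.75 Å, are about the same. For the two breaking bonds, C9-C4 at the transition state, 1.61 Å, is shorter than C2-C3, 1.75 Å. The guess that C2-C3 would be the less stretched of the two does not hold, and C3 has bridged further toward C9 than the forecaster expected.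

The next question is how far each bond has changed. A word on the measures used: the bond orders are of Wiberg's kind, in the IAO basis and the charges are IAO charges, at B3LYP-D3(BJ)/def2-SVP on the data set's geometries. The calculation gives C9-C3 with a bond order of 0.61 at the transition state, C2-C3 with a bond order of 0.58 and C9-C4 with a bond order of 0.71. The bond between the two remaining ring carbons appears as C2-C4 with a bond order of 1.25. On the shares of change: C9-C3 has made 65% of its change in bond order, and C2-C3 has made 40% of its change in bond order. For the ring bond, C9-C4 has made 27% of its change in bond order. Over all of them, the three forming and breaking bonds have made 44% of their change in bond order on average. The calculation also gives a synchronicity of 0.76 at the transition state. The migrating carbon bears a charge of 0.50 e on C3 at the transition state, and its two partners bear a charge of -0.24 e on C2 and a charge of -0.13 e on C9.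

Then the energies, with their convention: unless something else is named, an energy here is an electronic energy at B3LYP-D3/TZVP in the gas phase, and a barrier is counted from the reactant as the data set optimised it on its own. The RGD1 data set gives the energies, at B3LYP-D3/TZVP; ours, on the set's geometries, are the bond orders and charges, at B3LYP-D3(BJ)/def2-SVP; the set assigned the saddle point to this reaction with a trained classifier, and it reports no path followed from it at a DFT level. The calculation gives a 73.9 kcal/mol barrier in electronic energy at B3LYP-D3/TZVP in the gas phase (above the reactant as the data set optimised it on its own). Between the two sides it gives a reaction energy of -18.8 kcal/mol in electronic energy at B3LYP-D3/TZVP in the gas phase (between the molecules of the two sides, each as the data set optimised it on its own). For the back reaction it gives a reverse barrier of 92.6 kcal/mol in electronic energy at B3LYP-D3/TZVP in the gas phase (above the product as the data set optimised it on its own).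

The verdicts come item by item. On the bond from the carboxyl carbon to its old partner: the blind forecast of 1.95 Å for C2-C3 at the transition state is 0.20 Å longer than the calculated value. On the ring bond: the forecast of 2.12 Å for C9-C4 is 0.51 Å longer than the calculated value. On the place of the saddle point: the blind forecast that the transition state would be central holds: the transition state is central. On the height of the barrier: the blind forecast of 38.0 kcal/mol for the barrier in electronic energy at B3LYP-D3/TZVP in the gas phase (above the reactant as the data set optimised it on its own) lies 35.9 kcal/mol under the calculated value.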